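`C[C:3]([CH:6]=[CH2:4])=[CH2:1].c1cc(C[CH:5]=[O:2])ccn1`

The bonds to make are C4-C5 and C1-O2, in the step drawn as `C[C:3]([CH:6]=[CH2:4])=[CH2:1].c1cc(C[CH:5]=[O:2])ccn1>>C[C:3]1=[CH:6][CH2:4][C@@H:5](Cc2ccncc2)[O:2][CH2:1]1`. Nothing has to be broken outright. In the diene, C4 is the methylene end bonded to C6, and C1 is the methylene end on C3, the carbon that carries the methyl group. On the other partner, C5 is the aldehyde carbon and O2 is its oxygen, while a methylene links C5 to a pyridine ring that comes through unchanged as drawn. C4-C6 drops to a single bond, C3-C1 drops to a single bond, and C5-O2 drops to a single bond. C6-C3 rises to a double bond. The product has a six-membered ring running C3, C6, C4, C5, O2, C1 and back to C3. The step drawn here, read from left to right, is a hetero-Diels-Alder reaction of a diene with a heterodienophile.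

The saddle point and the minima on both sides were optimised at B3LYP-D3(BJ)/def2-SVP, and each other level here is a single point on those geometries. At the saddle point the reacting atoms form a ring of six atoms, and the shape is exo. What does it cost to reach this saddle point, and what comes back at the product end? How far do those figures differ from level to level?

Energies are given in electronic energy at B3LYP-D3(BJ)/def2-SVP in the gas phase and a barrier is counted from the separated molecules, unless something else is named. For this ring closure the calculation finds a 19.3 kcal/mol barrier in electronic energy above the separated molecules at B3LYP-D3(BJ)/def2-SVP in the gas phase. Across the whole step, the same geometries give a reaction energy that comes to -29.7 kcal/mol in electronic energy between the separate, relaxed molecules of the two sides at B3LYP-D3(BJ)/def2-SVP in the gas phase.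

Now take the level that keeps the functional and swaps the basis set. Its single point gives an 18.1 kcal/mol barrier in electronic energy above the separated molecules at B3LYP-D3(BJ)/6-31G(d)//B3LYP-D3(BJ)/def2-SVP in the gas phase. For the whole step it gives a reaction energy that comes to -29.7 kcal/mol in electronic energy between the separate, relaxed molecules of the two sides at B3LYP-D3(BJ)/6-31G(d)//B3LYP-D3(BJ)/def2-SVP in the gas phase. Set against B3LYP-D3(BJ)/def2-SVP, B3LYP-D3(BJ)/6-31G(d)//B3LYP-D3(BJ)/def2-SVP lowers the barrier, counted from the separated molecules, by 1.2 kcal/mol; both barriers are in electronic energy in the gas phase.

The last level has a different functional and a different basis set. What does it make of this saddle point? Its single point comes out at a 24.5 kcal/mol barrier in electronic energy above the separated molecules at M06-2X/6-311+G(d,p)//B3LYP-D3(BJ)/def2-SVP in the gas phase. For the whole step it gives a reaction energy that comes to -30.9 kcal/mol in electronic energy between the separate, relaxed molecules of the two sides at M06-2X/6-311+G(d,p)//B3LYP-D3(BJ)/def2-SVP in the gas phase. Set against B3LYP-D3(BJ)/def2-SVP, M06-2X/6-311+G(d,p)//B3LYP-D3(BJ)/def2-SVP raises the barrier, counted from the separated molecules, by 5.2 kcal/mol; both barriers are in electronic energy in the gas phase.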